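`C[C:1]#[N+:3][O-:8].O=[N+]([O-])/[CH:7]=[CH:2]/C(F)(F)F`

Two new bonds have to be made here, C1-C7 and O8-C2, and none of the drawn bonds has to be broken outright. The reaction is `C[C:1]#[N+:3][O-:8].O=[N+]([O-])/[CH:7]=[CH:2]/C(F)(F)F>>C[C:1]1=[N:3][O:8][C@H:2](C(F)(F)F)[C@H:7]1[N+](=O)[O-]`. One partner is `C[C:1]#[N+:3][O-:8]`, a chain in which a methyl group sits on C1, C1 is triply bonded to the positively charged N3, and N3 carries the negatively charged O8. The other partner is `O=[N+]([O-])/[CH:7]=[CH:2]/C(F)(F)F`, an alkene with a nitro group on C7 and a trifluoromethyl group on C2.

In the product `C[C:1]1=[N:3][O:8][C@H:2](C(F)(F)F)[C@H:7]1[N+](=O)[O-]` the carbon end of the chain is joined to the nitro-bearing carbon and the oxygen end to the carbon with the trifluoromethyl group. That gives a ring of five atoms as drawn, made up of C1, N3, O8, C2 and C7. Inside this ring the drawing shows two bonds of reduced order. C1-N3 drops to a double bond. C7-C2 drops to a single bond. The nitro group and the trifluoromethyl group end up on neighbouring ring carbons, and the methyl group stays on C1.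

For somebody who wants to picture the ring closure, several things are open. Does the ring close in one go, or is there a stop on the way? Where on the path does the top of the hill lie, and how high is it? Which of the two new bonds has come further at that top?

Some conventions are needed to read what comes next. On the bonding side, charges are IAO charges and bond orders are Wiberg bond orders in the IAO basis. On the energy side, barriers are counted from the complex of the two partners; unless something else is named they are given in electronic energy, in the gas phase, at B3LYP-D3(BJ)/def2-SVP.

I start at the reactant end and look at the two gaps that have to close, carbon to carbon and oxygen to carbon. Here, at 5% of the stretch of the path in which the bonds change the electronic energy at B3LYP-D3(BJ)/def2-SVP in the gas phase is 4.9 kcal/mol above the complex of the two partners, with C1-C7 at 2.66 Å (bond order 0.05), O8-C2 at 2.43 Å (0.09).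

The next thing to look for is the saddle point, where the five reacting atoms form their ring. According to the calculation, the transition state lies at 41% of the stretch of the path in which the bonds change. On the question of how product-like it is, judged by how far the bond changes have come, the transition state is early. The two gaps can be inspected again at this place: at 41% of the stretch of the path in which the bonds change the electronic energy at B3LYP-D3(BJ)/def2-SVP in the gas phase is 11.6 kcal/mol above the complex of the two partners, with C1-C7 at 2.23 Å (bond order 0.28), O8-C2 at 2.13 Å (0.29). As for the two new bonds against each other, O8-C2 and C1-C7 are about equally far along at the transition state.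

The height of the hill comes out as a barrier of 11.6 kcal/mol in electronic energy above the complex of the two partners at B3LYP-D3(BJ)/def2-SVP in the gas phase. A single-point energy on the same geometry yields a barrier of 13.5 kcal/mol in electronic energy above the complex of the two partners at ωB97M-V/def2-TZVP//B3LYP-D3(BJ)/def2-SVP in the gas phase.

Beyond the top, it is worth asking where each new bond passes the midpoint of its change. For the carbon-carbon link, C1-C7 reaches half of its change at 55% of the stretch of the path in which the bonds change. For the oxygen-carbon link, O8-C2 reaches half of its change at 57% of that stretch. On the question of a stop along the way, the path runs in one stage.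

What remains is the product end, where the same two distances and the energy are to be read one more time with the ring closed: at 97% of the stretch of the path in which the bonds change the electronic energy at B3LYP-D3(BJ)/def2-SVP in the gas phase is 25.9 kcal/mol below the complex of the two partners, with C1-C7 at 1.59 Å (bond order 0.93), O8-C2 at 1.60 Å (0.85).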